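`C[C:9]#[CH:4].Fc1c(F)c(F)c([S:2][OH:5])c(F)c1F>>C[C:9](=[CH2:4])[S@:2](c1c(F)c(F)c(F)c(F)c1F)=[O:5]`

`C[C:9]#[CH:4].C1CCC([S:2][OH:5])C1>>C[C:9](=[CH2:4])[S@:2](C1CCCC1)=[O:5]`

Read from left to right, both reactions drawn here are of one class: each is a syn addition of a sulfenic acid to an alkyne over five centres, giving the vinyl sulfoxide.

The single change between the two structures is the group on S2: a pentafluorophenyl group in the pentafluorophenyl member, a cyclopentyl group in the cyclopentyl member. The pentafluorophenyl group is a benzene ring of six carbons; five of these carry a fluorine, and the remaining carbon is the point of attachment. The cyclopentyl group is a saturated ring of five carbons, one of which is the point of attachment. The alkyne partner is propyne in both members, with its methyl group on the internal carbon C9 and its terminal hydrogen on C4. The other partner is a sulfenic acid, in which S2 carries the varied group and O5, and O5 carries H5. In both members, C4-H5 forms, C9-S2 forms and O5-H5 breaks: H5 passes from O5 to the terminal carbon C4, and S2 attaches to the internal carbon C9. C4-C9 is drawn as a triple bond in propyne and as a double bond in the product, and the sulfur-oxygen bond is drawn single in the acid and double in the product. The varied group sits directly on S2, an atom that gains a bond, and its own link to S2 is neither formed nor broken. Each product is a vinyl sulfoxide: S2 bears O5, the varied group and C9, while C9 bears the methyl group and a methylene end, C4, which now holds the former H5.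

The geometries come from B3LYP-D3(BJ)/def2-SVP for both levels; no lower barrier is named where the two lie within 1.0 kcal/mol; all barriers here are electronic energies in the gas phase; for either member a barrier is the height above the separated molecules.

For the pentafluorophenyl member the barrier at B3LYP/def2-SVP is 17.4 kcal/mol, for the cyclopentyl member it is 13.9 kcal/mol: the cyclopentyl member has the lower one, by 3.5 kcal/mol.

The pentafluorophenyl member comes to a barrier of 10.5 kcal/mol at B3LYP-D3(BJ)/def2-SVP, the cyclopentyl member to one of 7.5 kcal/mol; the gap is 3.0 kcal/mol, and the lower barrier is the cyclopentyl member's.

The barriers move by -6.9 kcal/mol for the pentafluorophenyl member and by -6.4 kcal/mol for the cyclopentyl member between B3LYP/def2-SVP and B3LYP-D3(BJ)/def2-SVP; with its sign, as the cyclopentyl member's barrier less the pentafluorophenyl member's, the gap reads -3.5 kcal/mol and then -3.0 kcal/mol: a move of 0.5 kcal/mol.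

With 212 pairs of 169 reactions of this class counted, barriers move by 6.9 kcal/mol in the median, gaps by 0.5 kcal/mol, each taken without its sign; in eight of ten pairs the gap moves by 1.2 kcal/mol at most; 98 of the pairs have a gap that is called at B3LYP/def2-SVP: at B3LYP-D3(BJ)/def2-SVP the order is kept in 79 of these, turned round in none and too close to call in 19; this pair is one of those counted.

With a further pair of the class in view, take the gap at B3LYP/def2-SVP as the estimate of the gap at B3LYP-D3(BJ)/def2-SVP, usually to within 1.2 kcal/mol; the barriers themselves move at least twice as far: 6.9 kcal/mol in the median against 0.5 kcal/mol; what is counted is how the change of level carries through a pair, not the error of either level.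

This pair's gap moves by 0.5 kcal/mol, within the 1.2 kcal/mol that eight of ten keep; the order of the two holds, with the cyclopentyl member the lower at B3LYP/def2-SVP as at B3LYP-D3(BJ)/def2-SVP.

How often such an estimate holds was counted on some computed cases of the class; for further cases it may hold less often.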